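The question is what the barrier of the step below comes to, and how that number shifts with the kind of energy and with the zero of the count. The diene `O=C[C:3]([CH:8]=[CH2:2])=[CH2:1]` carries a formyl group on C3, next to the methylene end C1, and its other methylene end, C2, sits on C8. The second reactant, `FC[CH:4]=[O:9]`, carries a fluoromethyl group on its carbonyl carbon C4, which is double-bonded to O9. The product is `O=C[C:3]1=[CH:8][CH2:2][O:9][C@@H:4](CF)[CH2:1]1`, whose ring holds six atoms.

As drawn, from left to right, this step is a hetero-Diels-Alder reaction of a diene with a heterodienophile.

C1-C4 and C2-O9 form; C1-C3, C8-C2 and C4-O9 each drop to a single bond, and C3-C8 rises to a double bond. The calculated transition state is endo, and the reacting atoms form a ring of six atoms in it.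

How high is that saddle point, and from which zero? Unless something else is named, barriers are counted from the separated molecules and given in electronic energy, in the gas phase, at ωB97M-V/def2-TZVP//B3LYP-D3(BJ)/def2-SVP. In the calculation the step has a barrier of 21.1 kcal/mol above the separated molecules, in electronic energy at ωB97M-V/def2-TZVP//B3LYP-D3(BJ)/def2-SVP in the gas phase.

What does the zero-point term do? The step then carries a barrier of 23.4 kcal/mol above the separated molecules, in electronic energy with zero-point energy at ωB97M-V/def2-TZVP//B3LYP-D3(BJ)/def2-SVP in the gas phase.

The enthalpy of activation is the heat taken up at constant pressure on going from the reactants to the transition state. For this step the calculation arrives at a barrier of 22.3 kcal/mol above the separated molecules, in enthalpy at ωB97M-V/def2-TZVP//B3LYP-D3(BJ)/def2-SVP in the gas phase.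

Free energy comes next, and here the step has a barrier of 36.7 kcal/mol above the separated molecules, in free energy (harmonic, 1 atm) at ωB97M-V/def2-TZVP//B3LYP-D3(BJ)/def2-SVP in the gas phase. The treatment of the low modes is the next setting, and it leads to a barrier of 37.0 kcal/mol above the separated molecules, in free energy (low modes after Grimme, 1 atm) at ωB97M-V/def2-TZVP//B3LYP-D3(BJ)/def2-SVP in the gas phase. The standard state is the last setting, and with it the step shows a barrier of 35.2 kcal/mol above the separated molecules, in free energy (low modes after Grimme, 1 M) at ωB97M-V/def2-TZVP//B3LYP-D3(BJ)/def2-SVP in the gas phase. Its harmonic counterpart is a barrier of 34.8 kcal/mol above the separated molecules, in free energy (harmonic, 1 M) at ωB97M-V/def2-TZVP//B3LYP-D3(BJ)/def2-SVP in the gas phase.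

From where else can the count begin? The two partners also form a complex at the reactant end of the path, and from that minimum the calculation finds a barrier of 25.7 kcal/mol above the complex of the two partners, in electronic energy at ωB97M-V/def2-TZVP//B3LYP-D3(BJ)/def2-SVP in the gas phase. The same minimum as zero yields a barrier of 29.1 kcal/mol above the complex of the two partners, in free energy (low modes after Grimme, 1 atm) at ωB97M-V/def2-TZVP//B3LYP-D3(BJ)/def2-SVP in the gas phase.

How far apart do the two zeros lie? Counted from the complex of the two partners the barrier in electronic energy at B3LYP-D3(BJ)/def2-SVP in the gas phase is 6.6 kcal/mol higher than counted from the separated molecules. One caution: in a basis of this size each partner borrows the other's basis functions once the two are close, which lowers the complex and the transition state by a few kcal/mol against the separated molecules (basis-set superposition).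

Where does the step lead? The step shows a reaction energy that comes to -24.8 kcal/mol between the minima at the two ends of the path, in electronic energy at ωB97M-V/def2-TZVP//B3LYP-D3(BJ)/def2-SVP in the gas phase. The geometry calculation gives a reaction energy that comes to -23.7 kcal/mol between the minima at the two ends of the path, in electronic energy at B3LYP-D3(BJ)/def2-SVP in the gas phase.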